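`C[C:2](=[O:9])[N-:1][N+:4]#[C:5]c1ncco1`

Which of C5-O9, N1-C2, C5-N4 and C2-O9 have to be made or broken in `C[C:2](=[O:9])[N-:1][N+:4]#[C:5]c1ncco1>>C[c:2]1[o:9][c:5](-c2ncco2)[n:4][n:1]1`?

The step drawn here, read from left to right, is a ring closure of an N-acyl nitrile imine to a 1,3,4-oxadiazole.

What stands on the left? It is an open chain with two formal charges. A methyl group sits on C2, which is joined to O9 by a double bond and to N1 by a single bond. N1 bears the negative charge and is bonded to N4, which bears the positive charge. N4 is joined to C5 by a triple bond, and C5 carries an oxazole ring through that ring's carbon between its oxygen and its nitrogen.

What stands on the right? It is a neutral five-membered ring of C2, O9, C5, N4 and N1, with O9 between the two carbons and the two nitrogens bonded to each other. The methyl group is on C2 and the oxazole ring on C5.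

Which bonds differ between the two sides? C5-O9 is the one new bond, and it closes the ring. None is gone; the others change in order. C2-O9 drops to a single bond. N1-C2 rises to a double bond. C5-N4, triple on the left, is a double bond in the Kekulé drawing of the ring.

Each reaction energy is taken between the reactant and the product, each at its lowest located minimum; both levels are run on one set of geometries, from B3LYP-D3(BJ)/def2-SVP; electronic energies in the gas phase are used throughout. The reaction energy of this step is -41.5 kcal/mol at M06-2X/def2-TZVP, -44.7 kcal/mol at ωB97M-V/def2-TZVP: the reaction energy shifts by -3.2 kcal/mol. In this class, with 134 steps counted, the median shift is -3.3 kcal/mol and eight of ten fall between -3.6 kcal/mol and -3.1 kcal/mol; this step is among those counted and lies inside that span. For a further step in this class, the class's rule gives that step's reaction energy at ωB97M-V/def2-TZVP as the one at M06-2X/def2-TZVP less 3.3 kcal/mol, with a margin of 0.3 kcal/mol, as far as that span reaches from the median; the margin tells how well the one level can stand in for the other in this class, not how accurate either is. For this step the rule yields -41.5 kcal/mol less 3.3 kcal/mol, that is -44.8 kcal/mol, against -44.7 kcal/mol at ωB97M-V/def2-TZVP; the two values lie 0.1 kcal/mol apart, inside the margin.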